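Start with the bonds in `C[N:9]([C:2](C1OCCO1)=[O:5])[Si:7](C)(C)C>>C/[N:9]=[C:2](\C1OCCO1)[O:5][Si:7](C)(C)C`: one has to be made and one has to be broken. Si7-O5 forms. Si7-N9 breaks. Read the way a synthetic chemist reads a scheme, this is a silyl group changing address inside one molecule. On the left, N9 carries three groups: a methyl group, the trimethylsilyl group and the carbonyl carbon C2. C2 in turn carries O5 as its carbonyl oxygen, along with a five-membered ring that holds two oxygens. That ring is attached through the carbon standing between its two oxygens. The left-hand structure is therefore an amide with silicon on its nitrogen.

No second molecule comes in: one structure goes in and one comes out, with the same atoms. N9 and O5 are both bonded to C2, so the silicon travels across the N9-C2-O5 unit. The bonding inside that unit has to be rewritten as well. N9-C2 rises to a double bond, and C2-O5 drops to a single bond. On the right, N9 holds its methyl group and a double bond to C2, and O5 is bonded to C2 and to silicon. The right-hand structure is a silyl imidate. As drawn there, the methyl group on N9 stands on the same side of the new double bond as the ring on C2, across from O5. The methyl group stays on N9, the ring stays on C2, and the three methyl groups stay on silicon. Nothing inside the ring changes as drawn. How high is the pass for this transfer of silicon?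

Energies are electronic, at B3LYP-D3(BJ)/def2-SVP; the barrier is counted from the minimum at the reactant end of the path; each number in a solvent rests on single points at the gas-phase geometries and is set against the gas phase; 0.5 kcal/mol or less counts as about the same. The calculation gives the transfer of silicon from N9 to O5 a barrier of 18.7 kcal/mol in the gas phase. For acetonitrile, the conductor-like model raises the barrier by 1.5 kcal/mol; SMD raises it by 0.8 kcal/mol. For toluene, the conductor-like model raises the barrier by 0.8 kcal/mol; SMD raises it by 0.3 kcal/mol: the second counts as about the same as in the gas phase. Of the two solvents in the conductor-like model, acetonitrile gives the higher barrier, by 0.7 kcal/mol. By charge is meant the IAO charge. The labelled atoms are C2, the carbonyl carbon of the amide, O5, its oxygen, N9, the amide nitrogen, and Si7, the silicon of the trimethylsilyl group; at these atoms Si7-O5 forms, Si7-N9 breaks, N9-C2 rises to a double bond and C2-O5 drops to a single bond. The labelled atoms bear about as much charge, whatever its sign, at the transition state as at the reactant end of the path. Of every 100 steps computed alike whose labelled atoms bear about as much charge, signs aside, at the transition state, acetonitrile in the conductor-like model lowers the barrier in 51, leaves it about the same in 33 and raises it in 16: this step is one of the 16 with the higher barrier; in SMD acetonitrile raises this step's barrier.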